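`CC[N+:1](=[CH2:4])[O-:5].CCOC[C:7]#[CH:8]>>CCOC[C:7]1=[CH:8][CH2:4][N:1](CC)[O:5]1`

`CC[N+:1](=[CH2:4])[O-:5].COCC[C:7]#[CH:8]>>CC[N:1]1[CH2:4][CH:8]=[C:7](CCOC)[O:5]1`

The two reactions drawn here belong to one class: read from left to right, each is a 1,3-dipolar cycloaddition of a nitrone to an alkyne.

The side chain of the alkyne is the single change between these two drawings: on the methylene bonded to C7, the ethoxy member carries an ethoxy group and the methoxymethyl member a methoxymethyl group. That methylene takes no part in the bond changes, and the changed group stands one carbon away from C7, an atom that gains a bond. In the ethoxy member the ether oxygen is bonded straight to that methylene; in the methoxymethyl member one carbon lies between them. The rest is shared. The nitrone is the same molecule in both: C4 is a methylene end double-bonded to N1, N1 carries an ethyl group and a formal positive charge, and O5 carries the negative charge. The alkyne is terminal, with a hydrogen on C8. In both reactions two new bonds form, C4-C8 and O5-C7, and no bond breaks outright. C4-N1 drops to a single bond, and the triple bond C8-C7 drops to a double bond. Each product is a neutral five-membered ring running O5, N1, C4, C8, C7, with the ethyl group on N1 and the side chain on C7.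

One set of geometries, from B3LYP-D3(BJ)/def2-SVP, serves both kinds of energy, and the harmonic frequencies come from there too; the two barriers have the same kind of zero: the separated molecules; two barriers that lie 1.0 kcal/mol or less apart count as too close to call; the level and the medium stay the same throughout: B3LYP-D3(BJ)/def2-SVP, in the gas phase; the free energies are for 298.15 K, each molecule taken as an ideal gas at 1 atm; at the saddle point the two molecules move as one: of two molecules' translation and rotation only one molecule's is left, and the free energy counts that loss where the electronic energy does not.

In electronic energy the calculation gives 7.0 kcal/mol for the ethoxy member and 8.9 kcal/mol for the methoxymethyl member: the two lie 1.9 kcal/mol apart, and the ethoxy member has the lower barrier.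

The ethoxy member comes to a barrier of 20.0 kcal/mol in free energy, the methoxymethyl member to one of 22.3 kcal/mol; the ethoxy member's is the lower by 2.3 kcal/mol.

With the change of the kind of energy the ethoxy member's barrier moves by +13.0 kcal/mol and the methoxymethyl member's by +13.4 kcal/mol; with its sign, as the methoxymethyl member's barrier less the ethoxy member's, the gap reads +1.9 kcal/mol and then +2.3 kcal/mol: a move of 0.4 kcal/mol.

For the 264 pairs counted in this class, which 272 reactions make up, a single barrier moves by a median of 13.4 kcal/mol, the gap of a pair by a median of 0.5 kcal/mol, signs left aside; eight of ten gaps stay within 0.9 kcal/mol; the order that is called in electronic energy, in 181 pairs, stands in free energy in 162, is turned round in none and is too close to call in 19; this pair is among those counted.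

If a further pair of this class is in question, the gap in free energy is usually found within 0.9 kcal/mol of the gap in electronic energy; against a gap's 0.5 kcal/mol, a barrier's own median move is 13.4 kcal/mol: twice as much or more; these numbers leave aside how near the harmonic treatment comes to the truth.

This pair's own move of the gap, 0.4 kcal/mol, lies within the 0.9 kcal/mol that covers eight cases of ten; and the order stands: the lower barrier is the ethoxy member's in electronic energy and in free energy.

How often such an estimate holds was counted on some computed cases of the class; for further cases it may hold less often.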